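Question: how does the thermal loss of propene from `CC(C)OC(=O)N(C)N` run, how high is its barrier, and what does its transition state look like, compared with a forecast made from the structures alone?

The forecaster could see the drawn reactant, the two products `C=CC` and `CN(N)C(=O)O`, the list of bonds that change, and the method and medium to be used. It could see no energy, no length and no bond order from the calculation. With labels on the reacting atoms the step is `CN(N)[C:4](=[O:2])[O:6][CH:3](C)[CH3:9]>>C[CH:3]=[CH2:9].CN(N)[C:4]([OH:2])=[O:6]`.

The structures themselves say this much. O6 links the carbonyl carbon C4 to the secondary carbon C3, and C3 carries the methyl carbon C9 with its hydrogen H9. In the step C3-O6 breaks and C9-H9 breaks, while O2-H9 forms. C3-C9 rises to a double bond, which is the double bond of propene. C4-O6 rises to a double bond and C4-O2 drops to a single bond, so the acid product carries H9 on the former carbonyl oxygen. The atoms C3, O6, C4, O2, H9 and C9 can close a ring.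

The forecaster reasoned that the electrons would move around this ring in one motion. It expected the climb to be costly because a carbon-hydrogen bond and a carbon-oxygen bond would have to give way at once. It argued that the extra methyl group on C3 should steady positive character developing there. It also thought that the nitrogen next to C4 would donate into the carbonyl group, and that this should make O2 a readier taker of H9 and O6 a readier leaving group than in a plain ester, but it was mistaken about the effect on O6, since such donation in itself makes O6 a poorer leaving group. From these two points the forecaster concluded that the barrier should be eased against that of a plain ester. For the geometry it expected C3-O6 to be more advanced in breaking than C9-H9, with C9-H9 expected to be stretched only moderately. The forecaster judged that the bond changes would be roughly midway, and it guessed a central transition state.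

Now the calculation, beginning with the geometry. In the located saddle point the reacting atoms form a ring of six atoms, and the path has a single stage. The bond to the leaving oxygen starts with C3-O6 measuring 1.45 Å at the reactant end of the path, and the saddle point shows C3-O6 measuring 2.05 Å at the transition state. On this length, the forecast of 2.05 Å for C3-O6 is exactly the calculated value and counts as a hit. The bond to the migrating hydrogen starts with C9-H9 measuring 1.10 Å at the reactant end of the path, and the optimised saddle point has C9-H9 measuring 1.31 Å at the transition state. The forecast of 1.38 Å for C9-H9 is 0.07 Å longer than the calculated value and counts as a hit. The new bond appears there with O2-H9 measuring 1.31 Å, against O2-H9 measuring 0.98 Å at the product end of the path.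

How far have the bonds come? A word on definitions is needed here: the charges are IAO charges and the bond orders are of Wiberg's kind, in the IAO basis, at B3LYP-D3(BJ)/def2-SVP. For the leaving group, C3-O6 has covered 65% of the way to its product bond order at the transition state. For the hydrogen transfer, C9-H9 has covered 51% of the way to its product bond order, and O2-H9 has covered 45% of the way to its product bond order. Over the set, the three forming and breaking bonds have made 54% of their change in bond order on average. As to the place of the saddle point on the path, the blind forecast that the transition state would be central holds: the transition state is central.

The charges can be followed atom by atom. The leaving oxygen goes from O6 with a charge of -0.37 e at the reactant end of the path to O6 with a charge of -0.53 e at the transition state. The hydrogen goes from H9 with a charge of 0.15 e at the reactant end of the path to H9 with a charge of 0.28 e at the transition state.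

What remains is the energy, and its convention comes with it: what follows is electronic energy at ωB97M-V/def2-TZVP on geometries from B3LYP-D3(BJ)/def2-SVP in the gas phase wherever nothing else is named, with each barrier counted from the minimum at the reactant end of the path. Across the step the calculation finds a reaction energy of 12.5 kcal/mol in electronic energy between the minima at the two ends of the path at ωB97M-V/def2-TZVP//B3LYP-D3(BJ)/def2-SVP in the gas phase. The geometry method itself yields a barrier of 41.5 kcal/mol in electronic energy above the minimum at the reactant end of the path at B3LYP-D3(BJ)/def2-SVP in the gas phase. A second functional on the same geometries yields a barrier of 47.5 kcal/mol in electronic energy above the minimum at the reactant end of the path at M06-2X/def2-TZVP//B3LYP-D3(BJ)/def2-SVP in the gas phase. The reference method yields a barrier of 45.1 kcal/mol in electronic energy above the minimum at the reactant end of the path at ωB97M-V/def2-TZVP//B3LYP-D3(BJ)/def2-SVP in the gas phase. For the height of the climb, the blind forecast of 38.0 kcal/mol for the barrier in electronic energy above the minimum at the reactant end of the path at ωB97M-V/def2-TZVP//B3LYP-D3(BJ)/def2-SVP in the gas phase lies 7.1 kcal/mol under the calculated value.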